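The azide `CS(=O)(=O)[N:2]=[N+:4]=[N-:3]` has a sulfonyl group on N2, and the sulfur of that group also holds two oxygens and a methyl group. N4 stands between N2 and N3, with the formal positive charge on N4 and the formal negative charge on N3, and N3 bears no substituent. The alkyne `CC(C)(C)OC[C:9]#[CH:7]` is terminal: C7 carries a hydrogen, while C9 carries a methylene group that leads through an oxygen to a tert-butyl group. Of the four atoms that can react, N2 and C9 thus bear the substituents.

Two pairings are open, and each forms two bonds between the ends of the azide and the carbons of the alkyne. On the first path, substituted carbon at terminal nitrogen, N2-C7 and N3-C9 form, giving `CC(C)(C)OC[c:9]1[cH:7][n:2](S(C)(=O)=O)[n:4][n:3]1`. On the second path, substituted carbon at substituted nitrogen, N2-C9 and N3-C7 form, giving `CC(C)(C)OCc1cnnn1S(C)(=O)=O`. Either way the product holds a ring of five atoms, three nitrogens and two carbons. In the second product the two substituted ring atoms are directly bonded, and in the first product they are apart.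

The forecaster reasoned that the sulfonyl group would make the azide strongly electron-poor. The forecaster thought that the empty orbital of the azide would meet the filled orbital of the alkyne. The forecaster expected N3 to carry the electrophilic character, and N2 should be shielded. C7 should have the larger coefficient of the filled orbital and should be the more nucleophilic end. The group on C9 was thought to be weakly withdrawing by induction. The forecaster argued that matching C7 with N3 would be the main stabilizing interaction. The forecaster reasoned that the sulfonyl group on N2 and the oxymethyl group on C9 would meet at a limited cost. The forecaster expected that the path bonding C9 to N2 would have the lower barrier. The forecaster reasoned that thermal cycloadditions of terminal alkynes would discriminate weakly between the two orientations.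

Energies are given in electronic energy at ωB97M-V/def2-TZVP//B3LYP-D3(BJ)/def2-SVP in the gas phase, unless something else is named, and a barrier is counted from the separated molecules. For the ordering of the two paths, the blind forecast that the substituted carbon at substituted nitrogen path would have the lower barrier holds: the barrier in electronic energy above the separated molecules at ωB97M-V/def2-TZVP//B3LYP-D3(BJ)/def2-SVP in the gas phase on the substituted carbon at substituted nitrogen path, 16.6 kcal/mol, is lower than that on the substituted carbon at terminal nitrogen path, 18.3 kcal/mol. The blind forecast of 1.5 kcal/mol for the gap by which the substituted carbon at substituted nitrogen path would lie below the other, both barriers taken in electronic energy above the separated molecules at ωB97M-V/def2-TZVP//B3LYP-D3(BJ)/def2-SVP in the gas phase, came out 0.2 kcal/mol too small, which counts as a hit.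

The structures of the two saddle points come next, then their charges; by bond order is meant the Wiberg bond order in the IAO basis, by charge the IAO charge, at B3LYP-D3(BJ)/def2-SVP. How far have the new bonds come on the first path? The optimised saddle point has lengths of 2.18 Å for N2-C7 and 2.20 Å for N3-C9 at the transition state of the substituted carbon at terminal nitrogen path, and N2-C7 and N3-C9 are about equally far along at the transition state of the substituted carbon at terminal nitrogen path. The second path pairs the atoms the other way round, and here N2-C9 at the transition state of the substituted carbon at substituted nitrogen path, 2.26 Å, is longer than N3-C7, 2.04 Å.

Setting the two barriers side by side, the substituted carbon at substituted nitrogen path is favoured over the substituted carbon at terminal nitrogen path, of the paths computed. In numbers, the barrier in electronic energy above the separated molecules at ωB97M-V/def2-TZVP//B3LYP-D3(BJ)/def2-SVP in the gas phase of the substituted carbon at substituted nitrogen path lies 1.7 kcal/mol below that of the substituted carbon at terminal nitrogen path.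

What sets the two saddle points apart? Against the whole course of the reaction, the transition state is early in both paths. On the azide side, the two paths are about the same in the charge on N2 and the charge on N3, all at the transition state. The alkyne carbons are the next atoms to compare. The first path has C7 with a charge of -0.18 e at the transition state of the substituted carbon at terminal nitrogen path and C9 with a charge of -0.05 e. The second path has C7 with a charge of -0.21 e at the transition state of the substituted carbon at substituted nitrogen path and C9 with a charge of 0.00 e.

The two products are isomers, and they differ in which ring atoms carry the sulfonyl group and the side chain. The reaction energy in electronic energy between the separate, relaxed molecules of the two sides at ωB97M-V/def2-TZVP//B3LYP-D3(BJ)/def2-SVP in the gas phase on the substituted carbon at terminal nitrogen path, -68.4 kcal/mol, and that on the substituted carbon at substituted nitrogen path, -68.3 kcal/mol, are about the same. A second pair of barriers comes from the method of the geometry optimisation: the barrier in electronic energy above the separated molecules at B3LYP-D3(BJ)/def2-SVP in the gas phase on the substituted carbon at substituted nitrogen path, 6.0 kcal/mol, is lower than that on the substituted carbon at terminal nitrogen path, 12.3 kcal/mol.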